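`CC1(C)C[C@@H:8]2[CH:5]=[N:2][C@H:6]1[N:1]=[N:9]2>>CC1(C)C[CH:8]=[CH:5][N:2]=[CH:6]1.[N:9]#[N:1]`

`C[C@@]1(CO)C[C@H:8]2[CH:5]=[N:2][C@@H:6]1[N:1]=[N:9]2>>C[C@@]1(CO)C[CH:8]=[CH:5][N:2]=[CH:6]1.[N:9]#[N:1]`

As drawn, from left to right, either reaction is a retro-Diels-Alder loss of dinitrogen from the bridged adduct of an azine and an alkene or allene.

The single change sits on one ring carbon: the methyl member carries two methyl groups there, and the hydroxymethyl member carries one methyl group and one hydroxymethyl group. That carbon has no label in the drawings; it is bonded to C6 on one side and to a ring methylene on the other. In both reactants, C6 and C8 are the bridgehead carbons, and three bridges join them: the imine unit of C5 and N2, the azo unit of N1 and N9, and the methylene with the substituted carbon. The methylene is the end of that bridge attached to C8. In both reactions, C8-N9 and N1-C6 break, and no bond between new partners forms. C8-C5 rises to a double bond, C6-N2 rises to a double bond, N2-C5 drops to a single bond, and N9-N1 ends as the triple bond of dinitrogen. The changed group stands next to C6, an atom that loses a bond, and the ring methylene lies between its carbon and C8. Its hydroxyl oxygen stands on no bond that changes as drawn. Dinitrogen leaves in each case. The other product is a six-membered ring with one nitrogen atom, which keeps the substituted carbon and both its groups.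

Either member's barrier starts from the reactant at its lowest located minimum; the geometries come from B3LYP-D3(BJ)/def2-SVP for both kinds of energy, the harmonic frequencies from the same level; gaps of 1.0 kcal/mol or less are left uncalled; the level B3LYP-D3(BJ)/def2-SVP and the gas phase apply to every barrier here; to get the zero-point-corrected energy, the harmonic vibrations' zero-point energy is added to the electronic energy.

In electronic energy one finds a barrier of 7.5 kcal/mol for the methyl member and of 11.0 kcal/mol for the hydroxymethyl member; the methyl member's is the lower by 3.5 kcal/mol.

In the zero-point-corrected energy, the methyl member has a barrier of 5.6 kcal/mol and the hydroxymethyl member one of 8.7 kcal/mol: the methyl member has the lower barrier, by 3.1 kcal/mol.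

The change from electronic energy to the zero-point-corrected energy moves the methyl member's barrier by -1.9 kcal/mol and the hydroxymethyl member's by -2.3 kcal/mol: the gap (the hydroxymethyl member's barrier less the methyl member's) goes from +3.5 kcal/mol to +3.1 kcal/mol and so moves by 0.4 kcal/mol.

For the 416 pairs counted in this class, which 385 reactions make up, by size, the median move is 1.9 kcal/mol for a barrier and 0.1 kcal/mol for a gap, and eight gaps of ten move by 0.1 kcal/mol or less; of the 71 pairs with a called gap in electronic energy the order is the same in the zero-point-corrected energy for 59, the other way round for none and too close to call for 12; this pair is among those counted.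

For a further pair of this class, the estimate of the gap in the zero-point-corrected energy is the gap in electronic energy, to within 0.1 kcal/mol in eight cases of ten; a single barrier is another matter: its median move, 1.9 kcal/mol, is at least twice the gap's, 0.1 kcal/mol; none of these numbers says how accurate the harmonic treatment is.

Worked on this pair: a move of 0.4 kcal/mol, beyond the allowance of 0.1 kcal/mol; the pair's order holds: the methyl member has the lower barrier in electronic energy and in the zero-point-corrected energy.

How often such an estimate holds was counted on some computed cases of the class; for further cases it may hold less often.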